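How high is the barrier that keeps the rings of this molecule from passing through a common plane? The drawing sets out the problem: a benzene ring and a fused bicyclic system meet at one bond.

`C[O:4][c:6]1cc[cH:5][c:12]([O:2][CH3:1])[c:3]1-[c:9]1[n+:7](ccc2[c:11]1[n:10]ccc2-c1c(F)cc(cc1)F)[O-:8]`

The moving part is C3-C9, which joins the benzene ring to the ring holding the oxidised nitrogen N7 and its oxygen O8. A difluorophenyl group sits on the far ring of the bicyclic system, away from C3-C9. What happens here is the passage of two joined aromatic rings through a common plane. The surroundings of the bond can be read from the same drawing. Around C3-C9, C6 bears a methoxy group, C12 bears a methoxy group, N7 bears an N-oxide oxygen and C11 belongs to a fused ring. Going through the plane brings C12 past N7 and C6 past C11. The geometries and energies were computed with OrbMol v2, which is a neural network potential. What follows sets a forecast made from the drawing alone beside that calculation.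

The forecaster read the bond as blocked at every flanking position and pictured the rings close to perpendicular at the start. The forecaster stopped just short of a full right angle, reasoning that the methoxy methyl hydrogens could lean towards O8 or N10 and that the rings could tilt a little. In the flat form, O2 pressed against O8 seemed the worst contact, as both oxygens were electron-rich and the meeting carried a steric and an electrostatic cost. On the other side, O4 ran into the edge formed by C11 and N10, which the forecaster judged gentler, as the peri site offered a lone pair in place of a hydrogen. That lone pair still repelled the methoxy oxygen, the forecaster noted. Turning methyls, a stretching central bond and bending rings were all counted as partial relief, yet both contacts had to be passed at once. The small size of oxygen and the missing peri hydrogen finally led the forecaster to place the barrier below those of the most crowded biaryls.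

Counting starts at the starting minimum, with gas-phase electronic energy. The calculation returns a barrier of 35.4 kcal/mol. The path was followed from one starting conformer. The guess for the barrier, 28.0 kcal/mol, proved 7.4 kcal/mol too low. The end minus the start is 0.1 kcal/mol, too little to call one the lower.

The geometry comes next, beginning with the angle between the rings. At the saddle point the twist of one ring against the other comes to 11°; it is about 70° at the start and about 70° at the end. For the twist at the start the guess was 80°, about 10° too wide. At the saddle point the torsion C12-C3-C9-C11 comes to 163°. The forecast named the oxygen pair first. At the saddle point, where C12 meets N7, O2···O8 is down to 2.44 Å. Where C6 passes C11, O4···N10 closes to 2.52 Å in the transition state. The forecast also allowed for bending and stretching at the centre, and both can be read directly. The angle C3-C9-C11 passes from 123° at the start to 122° at the saddle and to 122° at the end. C3-C9 stays at 1.47 Å throughout. The methyl groups were the remaining item on the forecaster's account. A turn about O2-C12 comes with the motion.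

All of these figures inherit the standard of their source. The potential was fitted to ωB97M-V with def2-TZVPD. A last remark concerns the benzene ring and its pair of methoxy groups. One ring is symmetric about the axis in the drawing, so a turn in the opposite sense brings equivalent atoms together; it was not computed.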